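The problem as set: the reaction is `[H]/N=[CH:5]/[CH:3](C)[C:8](N)=O>>C[CH:3]=[C:5]=N.N[CH:8]=O`, one molecule splitting into two. How high is the barrier, and is the transition state nearer to the reactant side, nearer to the product side, or between the two? The convention for the answer is this: barriers are counted from the reactant as the data set optimised it on its own; unless something else is named they are given in electronic energy, in the gas phase, at B3LYP-D3/TZVP. The RGD1 data set reports no path followed from this saddle point at a DFT level; it assigned the saddle point to this reaction with a trained classifier; the energies, at B3LYP-D3/TZVP, are the set's own, and the bond orders and charges are ours, at B3LYP-D3(BJ)/def2-SVP on the set's geometries.

The solution begins with the drawn structures. In the reactant, C5 is the imine carbon and carries H5. C3 sits next to it and bears a methyl group and the amide carbon C8. In the products, the former H5 stands on C8, which gives the small amide `N[CH:8]=O`, and what remains is the cumulene `C[CH:3]=[C:5]=N`. So C5-H5 breaks, C3-C8 breaks, and C8-H5 forms. C3-C5 is drawn single in the reactant and rises to a double bond in the product. The reacting atoms C5, C3, C8 and H5 make a ring of four atoms at the saddle point.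

What would one make of that without a computer? The forecaster reasoned that a hydrogen bridging two carbons in so small a ring has a bent arrangement and poor overlap, and it thought this should make the transfer costly. It reasoned that an ordinary carbon-carbon single bond has to be given up, and that the new pi bond should pay back only when the cumulene is complete. The forecaster thought the amide carbon could take up the hydrogen with some hydride character, and it reasoned that this should ease the transfer somewhat. The forecaster pictured the hydrogen roughly equally distant from its two carbons, and it expected the new bond to be the slightly longer of the two.

Now the height of the barrier. The calculation gives a barrier of 93.1 kcal/mol in electronic energy at B3LYP-D3/TZVP in the gas phase (above the reactant as the data set optimised it on its own). On that height: the blind forecast of 63.0 kcal/mol for the barrier in electronic energy at B3LYP-D3/TZVP in the gas phase (above the reactant as the data set optimised it on its own) was 30.1 kcal/mol too low. For the balance between the two sides the calculation gives a 30.5 kcal/mol reaction energy in electronic energy at B3LYP-D3/TZVP in the gas phase (between the molecules of the two sides, each as the data set optimised it on its own). For the way back it gives a 62.6 kcal/mol reverse barrier in electronic energy at B3LYP-D3/TZVP in the gas phase (above the separate products, each as the data set optimised it on its own).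

Next, where is the hydrogen at the saddle point? The calculated geometry has C8-H5 at 1.25 Å and C5-H5 at 1.76 Å and C3-C8 at 1.65 Å at the transition state. On the new bond to hydrogen: the forecast of 1.42 Å for C8-H5 was 0.17 Å too long. On the old bond to hydrogen: the forecast of 1.38 Å for C5-H5 was 0.38 Å too short.

How far has each bond changed there? A word on the quantities used: charges are IAO charges and bond orders are Wiberg bond orders in the IAO basis, at B3LYP-D3(BJ)/def2-SVP on the data set's geometries. For the two bonds to hydrogen, C8-H5 has made 71% of its change in bond order at the transition state, and C5-H5 has made 79% of its change in bond order. For the carbon-carbon bond, C3-C8 has made 18% of its change in bond order. Set against the hydrogen transfer: C8-H5 is further along than C3-C8 at the transition state, and at the transition state, C5-H5 is further along than C3-C8. The calculation also finds C3-C5 with a bond order of 1.10 at the transition state. The hydride question is one of charge, and the calculation shows H5 with a charge of 0.00 e and C8 with a charge of 0.31 e.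

That leaves the position of the saddle point between the two sides. Over the bonds as a group, the three forming and breaking bonds have made 56% of their change in bond order on average, and this is a central transition state.

Answer: a barrier of 93.1 kcal/mol in electronic energy at B3LYP-D3/TZVP in the gas phase (above the reactant as the data set optimised it on its own); a central transition state.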